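`c1cccc2[C@H:5](C(=O)N(C(=O)c12)O)[C:2]([N:3]1[CH2:1]CCC[CH2:4]1)=[O:6]`

C2 carries the carbonyl oxygen O6 and the ring carbon C5, and on its other side it is bonded to N3. N3 sits in a six-membered piperidine ring, flanked by the methylene carbons C1 and C4. C5 bears one hydrogen and belongs to another six-membered ring, fused to a benzene ring, which holds two carbonyl groups and a nitrogen bearing a hydroxy group.

`c1cccc2[C@H:5](C(=O)N(C(=O)c12)O)[C:2]([N:3]1[CH2:1]CCC[CH2:4]1)=[O:6]`

What happens here is a rotation around the carbon-nitrogen bond in a tertiary amide. The axis is C2-N3: the piperidine ring turns about it, while O6 and C5 stay on C2. Note to self: C1 and C4 are the labels to follow through the turn. The source of both geometries and energies is OrbMol v2, a neural network potential. Keep that in mind for every figure in these notes.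

The forecaster took the barrier to be essentially the loss of nitrogen lone-pair donation into the C2-O6 carbonyl. It reckoned that C1 and C4, tied together in the piperidine ring, swapped sides as a unit, and that start and end differed only through the chiral neighbour C5. It began from an ordinary dialkyl amide and weighed two opposing influences. Crowding between C5, with its aryl ring and imide carbonyl, and the ring methylene beside it eased on twisting, which pulled the barrier down, while the electron-withdrawing C5 strengthened donation from nitrogen and pushed it up a little. It judged that the easing of the crowding won by a modest margin, and it left out the hydroxy group on the imide nitrogen, along with any weak contacts of O6 that persisted along the path. At the transition state it pictured nitrogen going pyramidal and the axis stretching toward a single bond from an amine nitrogen to a carbonyl carbon.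

What does the turn cost? Barriers start from the starting form, as gas-phase electronic energy. The calculation yields a barrier of 15.9 kcal/mol. The path began from one starting conformer. On the barrier the forecaster offered 15.5 kcal/mol, which is 0.4 kcal/mol too low. End minus start is 0.1 kcal/mol, too little to call one the lower.

Where do the ring methylenes go? At the start C4 stands on the side of O6, and at the end C1 does. At the transition state both groups on N3 lean toward O6, one on each face of the carbonyl plane. At the saddle point the torsion O6-C2-N3-C4 comes to 64°; it is about -5° at the start and about 175° at the end. At the transition state the dihedral angle O6-C2-N3-C1 comes to -65°; it is about 180° at the start and about 0° at the end.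

Now the axis itself. C2-N3 moves from 1.35 Å through 1.43 Å in the transition state to 1.35 Å. On the axis at the saddle point the forecaster gave 1.45 Å, which is 0.02 Å too long. What does the nitrogen do on the way over? The angle sum at N3 is 360° at the start, about 340° at the saddle and 360° at the end. The potential aims to copy ωB97M-V/def2-TZVPD. The bonds around C2 remain to check. C2-O6 comes to 1.20 Å in the transition state, against 1.22 Å at the start and 1.22 Å at the end. C2-C5 is 1.53 Å at the transition state, against 1.54 Å at the start and 1.54 Å at the end. Just one of the two paths over the top was followed.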